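In the step `FC(F)(F)[C:9]1=[C:1](C2CC2)[C@@H:4]2CC[C@H:6]1[C:8]2=[O:5]>>[O+:5]#[C-:8].FC(F)(F)[C:9]1=[CH:6]CC[CH:4]=[C:1]1C1CC1`, the carbonyl carbon C8, double-bonded to O5, has C4 and C6 as its two carbon neighbours, and each of these carries one hydrogen. The step drawn here, read from left to right, is a cheletropic loss of carbon monoxide from a cyclic ketone to a diene. The reactant is a bicyclic ketone: C8 bridges C4 and C6 across a six-membered ring, whose other members are C1, C9 and two methylene carbons. The double bond of that ring joins C1 and C9. C1 stands next to C4 and bears a cyclopropyl group; C9 stands next to C6 and bears a trifluoromethyl group. The two bonds that break are C4-C8 and C6-C8, and they release C8 and O5 as carbon monoxide, drawn with a triple bond between these atoms, a negative formal charge on C8 and a positive one on O5. The second product is a six-membered ring with two double bonds. In it, C4-C1 rises to a double bond, C9-C6 rises to a double bond, and C1-C9 drops to a single bond. C4 and C6 are the ends of the diene and C1 and C9 its inner carbons, so the cyclopropyl and trifluoromethyl groups stand on adjacent carbons of the product. A barrier is counted from the reactant at its lowest located minimum; the geometries are those optimised in the gas phase, and a solvent model enters by single-point energies on them; barriers are told in electronic energy, at B3LYP-D3(BJ)/def2-SVP. In the gas phase this step's barrier is 36.7 kcal/mol; in a conductor-like polarizable continuum model of acetonitrile it is 38.4 kcal/mol; that makes a shift of +1.7 kcal/mol. Taking the 453 counted steps of the class together, a median shift of +1.9 kcal/mol is found, and a span of +1.0 kcal/mol to +2.4 kcal/mol for eight of ten; this step is one of the counted; it lies within that span. As for a further step of this class, the barrier in the conductor-like model of acetonitrile is estimated as the one in the gas phase plus 1.9 kcal/mol; the margin that goes with the estimate is 0.9 kcal/mol, the farthest that the span runs from its median; no error of a continuum model is in that margin, only the spread of the shift. On the present step 36.7 kcal/mol plus 1.9 kcal/mol comes out at 38.6 kcal/mol; the calculation in the conductor-like model of acetonitrile gives 38.4 kcal/mol; the two lie 0.2 kcal/mol apart, inside the margin; had nothing been added, 1.7 kcal/mol would lie between the two.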